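In `CC(C)C[C:6]1=[CH:7][O:9][C:1]1(C)C>>CC(C)C[C:6]([CH:7]=[O:9])=[C:1](C)C`, the bond that has to break is O9-C1, and no bond has to be made between atoms that were apart. The other changes lie in the bonds of the ring as drawn: C7-C6 drops to a single bond, C6-C1 rises to a double bond and O9-C7 rises to a double bond. C1 bears two methyl groups, C6 bears the isobutyl group and C7 bears one hydrogen. The reactant has a four-membered ring, and the product has none: it is an open chain with an aldehyde group.

As drawn, from left to right, this step is a four-electron ring opening of a 2H-oxete.

What stands open can be put plainly. How high is the saddle point between these two structures? What becomes of that height from one kind of energy to the next? From where is it counted? Where does the step end?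

The height comes first. Unless the sentence names something else, read every energy as electronic energy at ωB97M-V/def2-TZVP on geometries from B3LYP-D3(BJ)/def2-SVP in the gas phase and every barrier as measured from the reactant at its lowest located minimum. For this ring opening the calculation gives a barrier of 29.5 kcal/mol at ωB97M-V/def2-TZVP//B3LYP-D3(BJ)/def2-SVP in the gas phase, in electronic energy, above the reactant at its lowest located minimum.

Does that height stay put once the vibrations of the nuclei enter? Zero-point energy is the vibrational energy that a molecule retains even in its lowest vibrational state. With that term in place, the step has a barrier of 27.5 kcal/mol at ωB97M-V/def2-TZVP//B3LYP-D3(BJ)/def2-SVP in the gas phase, in electronic energy with zero-point energy, above the reactant at its lowest located minimum.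

What does enthalpy make of it? Here the step carries a barrier of 27.6 kcal/mol at ωB97M-V/def2-TZVP//B3LYP-D3(BJ)/def2-SVP in the gas phase, in enthalpy, above the reactant at its lowest located minimum.

The harmonic treatment of the vibrations yields a barrier of 27.0 kcal/mol at ωB97M-V/def2-TZVP//B3LYP-D3(BJ)/def2-SVP in the gas phase, in free energy (harmonic, 1 atm), above the reactant at its lowest located minimum.

Does the treatment of the low modes move this value? Handling them after Grimme yields a barrier of 27.2 kcal/mol at ωB97M-V/def2-TZVP//B3LYP-D3(BJ)/def2-SVP in the gas phase, in free energy (low modes after Grimme, 1 atm), above the reactant at its lowest located minimum.

What about the standard state? For the other standard state, the calculation holds a barrier of 27.0 kcal/mol at ωB97M-V/def2-TZVP//B3LYP-D3(BJ)/def2-SVP in the gas phase, in free energy (harmonic, 1 M), above the reactant at its lowest located minimum and a barrier of 27.2 kcal/mol at ωB97M-V/def2-TZVP//B3LYP-D3(BJ)/def2-SVP in the gas phase, in free energy (low modes after Grimme, 1 M), above the reactant at its lowest located minimum.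

From where does the count run? One molecule reacts here, so there are no separated partners and no complex to choose between. All the values so far start from the reactant at its lowest located minimum. The minimum at the reactant end of the path is a starting point of its own, and counted from there the step has a barrier of 29.5 kcal/mol at ωB97M-V/def2-TZVP//B3LYP-D3(BJ)/def2-SVP in the gas phase, in electronic energy, above the minimum at the reactant end of the path.

Where does the step lead? The ring opening shows a reaction energy of -22.5 kcal/mol at B3LYP-D3(BJ)/def2-SVP in the gas phase, in electronic energy, between the minima at the two ends of the path. The step ends with a reaction energy of -17.9 kcal/mol at ωB97M-V/def2-TZVP//B3LYP-D3(BJ)/def2-SVP in the gas phase, in electronic energy, between the minima at the two ends of the path.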